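`C[N:4](C)[C@H:9](O)[N:3]=[C:2](N)N`

Straight off the drawing: C9 carries a hydroxyl group, a hydrogen and a dimethylamino group through N4, and its neighbour N3 is double-bonded to C2, which carries two amino groups: `C[N:4](C)[C@H:9](O)[N:3]=[C:2](N)N>>C[N:4](C)[C:2](N)(N)/[N:3]=[CH:9]\O`. A class here gathers steps in which the same bonds change; in this step a carbon-nitrogen bond forms, a carbon-nitrogen bond breaks, a carbon-nitrogen single bond becomes a double bond and a carbon-nitrogen double bond becomes a single bond; its fellow members are steps that start from one molecule, from a public data set, recomputed here. The class takes in which changing bonds share an atom and leaves out all else in a structure; in size the members go up to 10 non-hydrogen atoms. The reactant is a single open-chain molecule, a guanidine unit with N3 tied to C9, and C9 is a drawn stereocentre with four different groups on it. N4 bears two methyl groups besides C9, and C2 bears no hydrogen. The N4-C2 bond forms and the C9-N4 bond breaks, which hands the dimethylamino group from C9 over to C2. In the same step the C2-N3 bond drops to a single bond and the C9-N3 bond rises to a double bond. At the saddle point the reacting atoms N4, C2, N3 and C9 form a ring of four atoms. The product is an isomer of the reactant: C2 is now a saturated carbon bearing four nitrogens, and C9, with its hydroxyl group, its hydrogen and the doubly bonded N3, is no stereocentre. Barriers from the minimum at the reactant end of the path, in electronic energy, in the gas phase, on geometries optimised at B3LYP-D3(BJ)/def2-SVP. Between M06-2X/def2-TZVP and ωB97M-V/def2-TZVP this step's barrier moves by -1.5 kcal/mol: from 59.8 kcal/mol to 58.3 kcal/mol. Over 116 steps of the class, computed alike, that change has a median of -1.6 kcal/mol; its middle eight tenths run from -2.4 kcal/mol to -0.6 kcal/mol: this step lies inside that span. A next step of this class computed alike: its barrier at M06-2X/def2-TZVP plus the class's median, give or take 1.0 kcal/mol, is what to expect at ωB97M-V/def2-TZVP: it held in eight of ten or more of these steps. This step's own barriers, 59.8 kcal/mol at M06-2X/def2-TZVP and 58.3 kcal/mol at ωB97M-V/def2-TZVP, differ by 1.5 kcal/mol; adding the median gives 58.2 kcal/mol and leaves 0.1 kcal/mol: within the allowance. This step belongs to the 116 steps counted.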